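Look at what sits on the reacting atoms in this reaction: `C=C[C:3]#[N+:2][O-:5].O=C/[CH:9]=[CH:1]/Cl>>C=C[C:3]1=[N:2][O:5][C@@H:9](C=O)[C@@H:1]1Cl`. On the left you have two partners. In the nitrile oxide, C3 carries a vinyl group and is joined by a triple bond to N2, which bears a formal plus charge. N2 in turn holds O5, which bears a formal minus charge. So you have a chain of three atoms, with a carbon at one end and an oxygen at the other. In the alkene partner, C1 and C9 share a double bond, and each of them holds one hydrogen. C1 carries the chlorine and C9 carries the formyl group, and these two groups are drawn trans across the double bond.

Which atoms meet? Read the right-hand side. C3 is now bonded to C1, and O5 is now bonded to C9, so the carbon end of the chain has met the carbon with the chlorine, and the oxygen end has met the carbon with the formyl group. A five-membered ring of C3, N2, O5, C9 and C1 closes. What becomes of the multiple bonds? C3-N2 drops to a double bond, and C1-C9 drops to a single bond. N2 and O5 carry no formal charge in the product. The vinyl group stays on C3, the formyl group stays on C9 and the chlorine stays on C1, all three outside the ring. C9 and C1 are both stereocentres as drawn. And the saddle point between the two sides? There the reacting atoms form a ring of five atoms.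

How high is that saddle point?

Each number in a solvent rests on single points at the gas-phase geometries, in electronic energy at B3LYP-D3(BJ)/def2-SVP, and is set against the gas phase; the barrier is counted from the complex of the two partners; up to 0.5 kcal/mol counts as about the same. For this step the calculation arrives at a barrier of 14.7 kcal/mol in the gas phase. In acetonitrile the conductor-like model raises the barrier by 0.4 kcal/mol and SMD raises it by 0.4 kcal/mol: both count as about the same as in the gas phase. In toluene the conductor-like model raises the barrier by 0.2 kcal/mol and SMD raises it by 0.6 kcal/mol: the first counts as about the same as in the gas phase. Between the two solvents in the conductor-like model the barrier differs by 0.2 kcal/mol, which counts as about the same. By charge is meant the IAO charge. The labelled atoms are C3, N2 and O5 of the nitrile oxide and C1 and C9 of the alkene partner: at them C3-C1 and O5-C9 form, C3-N2 drops to a double bond and C1-C9 drops to a single bond. The labelled atoms bear 0.13 e less charge, whatever its sign, at the transition state than at the reactant end of the path. Take 100 steps computed alike whose labelled atoms bear over 0.10 e less charge, signs aside, at the transition state: acetonitrile in the conductor-like model lowers the barrier in 31 of them, leaves it about the same in 36 and raises it in 33; this step is among the 36 with about the same barrier; in SMD acetonitrile leaves this step's barrier about the same.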